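`Fc1ccc([N:7]=[N+:3]=[N-:1])cc1.CO[C:5]#[CH:9]`

Two bonds have to be made, N7-C5 and N1-C9, in the reaction `Fc1ccc([N:7]=[N+:3]=[N-:1])cc1.CO[C:5]#[CH:9]>>CO[c:5]1[n:7](-c2ccc(F)cc2)[n:3][n:1][cH:9]1`. None has to be broken outright: N7-N3 and N3-N1 stay as links of the nitrogen chain, and C5-C9 stays as the link between the two carbons. N7 carries the fluorophenyl ring, C5 carries the methoxy group and C9 carries its hydrogen. The drawn product closes a ring of five atoms: C5, N7, N3, N1 and C9.

The step drawn here, read from left to right, is a 1,3-dipolar cycloaddition of an azide to an alkyne.

Where do the structures come from? The saddle point and the minima on both sides were optimised at B3LYP-D3(BJ)/def2-SVP, and at the saddle point the reacting atoms form a ring of five atoms. Every other level in this text is a single point on those geometries.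

That leaves three open questions. What does each single point do to the barrier? How high does the barrier stand at each level? And what reaction energy goes with each level? The level is B3LYP-D3(BJ)/def2-SVP in the gas phase, the energies are given in electronic energy and a barrier is counted from the separated molecules, unless something else is named.

Now the shifts, taken level by level. For the opening single point, from B3LYP-D3(BJ)/def2-SVP to M06-2X/6-31G(d)//B3LYP-D3(BJ)/def2-SVP the barrier, counted from the separated molecules, rises by 3.7 kcal/mol; both barriers are in electronic energy in the gas phase. In the next single point the basis set changes, and from B3LYP-D3(BJ)/def2-SVP to M06-2X/def2-TZVP//B3LYP-D3(BJ)/def2-SVP the barrier, counted from the separated molecules, rises by 8.5 kcal/mol; both barriers are in electronic energy in the gas phase. The last single point brings another functional and another basis set, and from B3LYP-D3(BJ)/def2-SVP to ωB97X-D/6-311+G(d,p)//B3LYP-D3(BJ)/def2-SVP the barrier, counted from the separated molecules, rises by 5.9 kcal/mol; both barriers are in electronic energy in the gas phase.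

How high, then, is the barrier itself at each of these levels? In the calculation, one set of structures, the saddle point and the minima on both sides as optimised at B3LYP-D3(BJ)/def2-SVP, gives a barrier in electronic energy above the separated molecules in the gas phase of 12.5 kcal/mol at B3LYP-D3(BJ)/def2-SVP, 16.2 kcal/mol at M06-2X/6-31G(d), 21.0 kcal/mol at M06-2X/def2-TZVP and 18.4 kcal/mol at ωB97X-D/6-311+G(d,p).

What remains is the energy between the two sides of the drawn reaction, in the same order of levels. The geometry's own level gives a -77.2 kcal/mol reaction energy in electronic energy between the separate, relaxed molecules of the two sides at B3LYP-D3(BJ)/def2-SVP in the gas phase. With the opening single point comes a -83.1 kcal/mol reaction energy in electronic energy between the separate, relaxed molecules of the two sides at M06-2X/6-31G(d)//B3LYP-D3(BJ)/def2-SVP in the gas phase. The next single point has a -74.0 kcal/mol reaction energy in electronic energy between the separate, relaxed molecules of the two sides at M06-2X/def2-TZVP//B3LYP-D3(BJ)/def2-SVP in the gas phase. The last single point brings a -78.3 kcal/mol reaction energy in electronic energy between the separate, relaxed molecules of the two sides at ωB97X-D/6-311+G(d,p)//B3LYP-D3(BJ)/def2-SVP in the gas phase.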